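`CC(C)(c1cccc(Cl)c1)[C:4]#[CH:6].C[S:9][OH:3]>>CC(C)(c1cccc(Cl)c1)[C:4](=[CH2:6])[S@@:9](C)=[O:3]`

`COC(=O)CC(C)(C)[C:4]#[CH:6].C[S:9][OH:3]>>COC(=O)CC(C)(C)[C:4](=[CH2:6])[S@@:9](C)=[O:3]`

The two reactions drawn here belong to one class: read from left to right, each is a syn addition of a sulfenic acid to an alkyne over five centres, giving the vinyl sulfoxide.

The single change between the two reactions is one group on the alkyne: the 3-chlorophenyl member bears a benzene ring with chlorine at a meta position, and the (methoxycarbonyl)methyl member bears a methylene joined to the carbonyl carbon of a methyl ester. Each alkyne is terminal. C6 carries one hydrogen, and C4 is bonded to a quaternary carbon that holds two methyl groups and the changed group. No bond of that quaternary carbon forms or breaks, and the changed group stands on it, one atom away from C4. The other partner is the same in both members: a sulfenic acid in which S9 carries a methyl group and O3, and O3 carries H3. Two bonds form, C6-H3 and C4-S9, and one breaks, O3-H3. C6-C4 is drawn triple in the alkyne and double in the product. S9 keeps its methyl group and O3, and the sulfur-oxygen bond is drawn single in the acid and double in the product. Each product is a vinyl sulfoxide: C4 holds S9 and the quaternary carbon, and C6 is a terminal methylene, with the former H3 as one of its two hydrogens. The ring and the ester group stand in the products as in the alkynes.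

A gap is called only where it is larger than 1.0 kcal/mol; each structure is the one optimised at B3LYP-D3(BJ)/def2-SVP, whatever the level of its energy; the two barriers have the same kind of zero: the separated molecules; the barriers are given in electronic energy, in the gas phase. At B3LYP-D3(BJ)/def2-SVP the barrier is 3.2 kcal/mol for the 3-chlorophenyl member and 5.0 kcal/mol for the (methoxycarbonyl)methyl member; between the two lies a gap of 1.8 kcal/mol, the 3-chlorophenyl member being the lower. The 3-chlorophenyl member comes to a barrier of 5.6 kcal/mol at B3LYP-D3(BJ)/def2-TZVP, the (methoxycarbonyl)methyl member to one of 8.7 kcal/mol: the two lie 3.1 kcal/mol apart, and the 3-chlorophenyl member has the lower barrier. The change from B3LYP-D3(BJ)/def2-SVP to B3LYP-D3(BJ)/def2-TZVP moves the 3-chlorophenyl member's barrier by +2.4 kcal/mol and the (methoxycarbonyl)methyl member's by +3.7 kcal/mol; taken as the (methoxycarbonyl)methyl member's barrier less the 3-chlorophenyl member's, the gap is +1.8 kcal/mol at B3LYP-D3(BJ)/def2-SVP and +3.1 kcal/mol at B3LYP-D3(BJ)/def2-TZVP, a move of 1.3 kcal/mol. Among 212 counted pairs that 169 reactions of the class form, a gap moves by 0.3 kcal/mol in the median where a barrier moves by 1.8 kcal/mol (sizes alone), and by 0.6 kcal/mol or less in eight pairs of ten; counted over the 99 pairs whose gap is called at B3LYP-D3(BJ)/def2-SVP: the same order at B3LYP-D3(BJ)/def2-TZVP in 86, the other order in none, too close to call in 13; the count takes in this pair too. When a further pair of the class is taken up, carry the gap over from B3LYP-D3(BJ)/def2-SVP to B3LYP-D3(BJ)/def2-TZVP unchanged and allow 0.6 kcal/mol, which covers eight cases of ten; the barriers themselves move at least twice as far: 1.8 kcal/mol in the median against 0.3 kcal/mol; the 0.6 kcal/mol comes from the spread of the gaps' moves and says nothing of the error of either level. With 1.3 kcal/mol, the move of this pair's gap lies beyond the allowance of 0.6 kcal/mol; and the order stands: the lower barrier is the 3-chlorophenyl member's at B3LYP-D3(BJ)/def2-SVP and at B3LYP-D3(BJ)/def2-TZVP.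

How often such an estimate holds was counted on some computed cases of the class; for further cases it may hold less often.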